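Let's take this one slowly, and begin with what sits on the reacting atoms. In `[CH:3]#[CH:1]`, C1 and C3 each carry one hydrogen and share a triple bond, and nothing else is attached to them. In `C[S:8][OH:5]`, S8 bears a methyl group and O5, and O5 bears H5. Written out in full, the step is `[CH:3]#[CH:1].C[S:8][OH:5]>>C[S@:8]([CH:1]=[CH2:3])=[O:5]`.

What has to change? C3-H5 forms, C1-S8 forms and O5-H5 breaks, while C3-C1, triple on the left, is drawn double on the right, and O5-S8 goes from single to double. Two bonds form and one breaks. The step drawn here, read from left to right, is a syn addition of a sulfenic acid to an alkyne over five centres, giving the vinyl sulfoxide.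

Now, how high is the barrier? And when somebody quotes "the barrier", which number do they mean: which kind of energy, and which level? You will see one saddle point throughout, so keep those two questions apart.

To begin with, the level here is ωB97M-V/def2-TZVP//B3LYP-D3(BJ)/def2-SVP in the gas phase and the kind of energy electronic energy, save where another is named; a barrier is measured from the separated molecules. On that footing, the calculation places this saddle point at a barrier of 13.1 kcal/mol at ωB97M-V/def2-TZVP//B3LYP-D3(BJ)/def2-SVP in the gas phase, in electronic energy, above the separated molecules.

Take the kinds of energy in turn. What does zero-point energy do? With it you have a barrier of 12.2 kcal/mol at ωB97M-V/def2-TZVP//B3LYP-D3(BJ)/def2-SVP in the gas phase, in electronic energy with zero-point energy, above the separated molecules. The barrier, counted from the separated molecules, moves by 0.9 kcal/mol, which counts as about the same, when electronic energy with zero-point energy takes the place of electronic energy at B3LYP-D3(BJ)/def2-SVP in the gas phase.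

The enthalpy of activation is the heat content of the saddle point minus that of the starting molecules, with vibrational and thermal terms included beside the electronic energy. Here you find a barrier of 11.1 kcal/mol at ωB97M-V/def2-TZVP//B3LYP-D3(BJ)/def2-SVP in the gas phase, in enthalpy, above the separated molecules. The barrier, counted from the separated molecules, falls by 2.0 kcal/mol when enthalpy takes the place of electronic energy at B3LYP-D3(BJ)/def2-SVP in the gas phase.

And free energy? The step then carries a barrier of 22.2 kcal/mol at ωB97M-V/def2-TZVP//B3LYP-D3(BJ)/def2-SVP in the gas phase, in free energy (harmonic, 1 atm), above the separated molecules. The barrier, counted from the separated molecules, rises by 9.1 kcal/mol when free energy (harmonic, 1 atm) takes the place of electronic energy at B3LYP-D3(BJ)/def2-SVP in the gas phase.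

What about the treatment of the low modes? That version stands at a barrier of 22.2 kcal/mol at ωB97M-V/def2-TZVP//B3LYP-D3(BJ)/def2-SVP in the gas phase, in free energy (low modes after Grimme, 1 atm), above the separated molecules. The barrier, counted from the separated molecules, rises by 9.1 kcal/mol when free energy (low modes after Grimme, 1 atm) takes the place of electronic energy at B3LYP-D3(BJ)/def2-SVP in the gas phase.

Then there is the standard state. Switch it, and the calculation has a barrier of 20.3 kcal/mol at ωB97M-V/def2-TZVP//B3LYP-D3(BJ)/def2-SVP in the gas phase, in free energy (harmonic, 1 M), above the separated molecules. The barrier, counted from the separated molecules, rises by 7.2 kcal/mol when free energy (harmonic, 1 M) takes the place of electronic energy at B3LYP-D3(BJ)/def2-SVP in the gas phase. With the low modes treated as before, you get a barrier of 20.3 kcal/mol at ωB97M-V/def2-TZVP//B3LYP-D3(BJ)/def2-SVP in the gas phase, in free energy (low modes after Grimme, 1 M), above the separated molecules. The barrier, counted from the separated molecules, rises by 7.2 kcal/mol when free energy (low modes after Grimme, 1 M) takes the place of electronic energy at B3LYP-D3(BJ)/def2-SVP in the gas phase.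

Now keep the kind of energy fixed and turn to the second question. What happens when only the level changes? Level after level on the same structures (the saddle point and the minima on both sides, from B3LYP-D3(BJ)/def2-SVP), the barrier in electronic energy above the separated molecules in the gas phase reads 7.6 kcal/mol at B3LYP-D3(BJ)/def2-SVP, 7.7 kcal/mol at B3LYP-D3(BJ)/6-31G(d), 12.7 kcal/mol at M06-2X/6-31G(d), 12.1 kcal/mol at ωB97X-D/def2-SVP and 13.1 kcal/mol at ωB97M-V/def2-TZVP.

Set each one against the level that produced the geometry. For the same functional with the other basis set, in electronic energy in the gas phase, the change from B3LYP-D3(BJ)/def2-SVP to B3LYP-D3(BJ)/6-31G(d)//B3LYP-D3(BJ)/def2-SVP moves the barrier, counted from the separated molecules, by 0.1 kcal/mol, which counts as about the same. Next, in electronic energy in the gas phase, the change from B3LYP-D3(BJ)/def2-SVP to M06-2X/6-31G(d)//B3LYP-D3(BJ)/def2-SVP raises the barrier, counted from the separated molecules, by 5.1 kcal/mol. Finally, in electronic energy in the gas phase, the change from B3LYP-D3(BJ)/def2-SVP to ωB97X-D/def2-SVP//B3LYP-D3(BJ)/def2-SVP raises the barrier, counted from the separated molecules, by 4.5 kcal/mol.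

Where does the step lead? It ends in `C=C[S@@](C)=O`, the vinyl sulfoxide.

The step has a reaction energy of -27.5 kcal/mol at ωB97M-V/def2-TZVP//B3LYP-D3(BJ)/def2-SVP in the gas phase, in electronic energy, between the minima at the two ends of the path.

It also has a reaction energy of -20.9 kcal/mol at B3LYP-D3(BJ)/def2-SVP in the gas phase, in electronic energy, between the minima at the two ends of the path.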